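`COC[C:2](COC)=[S+:9][O-:8].FC(F)(F)[C:7]#[C:3]C(F)(F)F`

Two methoxymethyl groups sit on C2, and one trifluoromethyl group sits on each of C7 and C3: you can read all of that straight off the drawing, `COC[C:2](COC)=[S+:9][O-:8].FC(F)(F)[C:7]#[C:3]C(F)(F)F>>COC[C:2]1(COC)[S:9][O:8][C:3](C(F)(F)F)=[C:7]1C(F)(F)F`. As drawn, from left to right, this step is a 1,3-dipolar cycloaddition of a sulfine (a thiocarbonyl oxide) to an alkyne.

What does each molecule bring? The left-hand molecule has a chain of three atoms: C2, S9 and O8. C2 carries its two methoxymethyl groups and a double bond to S9. S9 carries a formal positive charge, and O8, bonded to S9 alone, carries a formal negative charge. Each methoxymethyl group is joined to C2 through its methylene carbon, so the ether oxygens stand two bonds from C2. The right-hand molecule is a symmetric alkyne as drawn: C7 and C3 share a triple bond, each carbon bears its trifluoromethyl group, and neither bears a hydrogen.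

Which bonds change? The two ends of the chain, C2 and O8, meet the two alkyne carbons. C2-C7 forms and O8-C3 forms, so two new bonds form in the same step. C2-S9 drops to a single bond. The triple bond C7-C3 becomes a double bond. At the saddle point, the reacting atoms form a ring of five atoms.

What is new in the product? A ring runs through C2, C7, C3, O8 and S9. C2 now bears four single bonds: to S9, to C7 and to its two methoxymethyl groups. C7 and C3 each keep their trifluoromethyl group, and C3 now bears O8. The formal charges on S9 and O8 are gone.

Both barriers are electronic energies in the gas phase, counted from the complex of the two partners, on geometries from B3LYP-D3(BJ)/def2-SVP. The two molecules first bind to a complex that lies 10.5 kcal/mol below them at B3LYP-D3(BJ)/def2-SVP; from the separated molecules the saddle point stands at 0.9 kcal/mol: the barriers here count from the complex, where the climb starts. Keep basis-set superposition in mind: with a double-zeta basis, partners that sit close use each other's basis functions, so the complex and the saddle point both come out a few kcal/mol too low relative to the separated molecules. The barrier of this step: 11.4 kcal/mol at B3LYP-D3(BJ)/def2-SVP; 16.7 kcal/mol at B3LYP-D3(BJ)/def2-TZVP; the move, +5.3 kcal/mol. Its class, 613 steps computed alike, has a median of +5.1 kcal/mol for that change, with eight of ten from +3.9 kcal/mol to +6.0 kcal/mol: this step lies inside that span. In eight of ten or more of these steps the class's median, added to the barrier at B3LYP-D3(BJ)/def2-SVP, gave the barrier at B3LYP-D3(BJ)/def2-TZVP to within 1.2 kcal/mol: on a next step of the class computed alike allow for that much. For this step too the sum came within the allowance: 16.5 kcal/mol, 0.2 kcal/mol from its barrier at B3LYP-D3(BJ)/def2-TZVP; with nothing added the two barriers lie 5.3 kcal/mol apart; this step is itself among the 613 steps counted.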